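Every bond of each molecule stays in place through the step, and the start and the end carry one and the same drawing; what changes is the side on which each nitrogen substituent stands. Both energies and geometries stem from a neural network potential named OrbMol v2. Compound P is `C1N(S(=O)(c2cc(c(cc2)OC)OC)=O)CC[CH:2]([C:3](=[O:1])[N:5]([CH2:4]C)[CH2:6]c2ccccc2)C1`, and compound Q is `O1C(=O)C(c2c(C)cc(cc2C)C)=C(C12CCCC2)O[C:10]([C:7](=[O:13])[N:8]([CH2:9]C)[CH2:11]C)=[O:12]`. Each shows a turn around the carbon-nitrogen bond in a tertiary amide.

The moving part has one frame in both drawings: a carbonyl carbon bonded to an oxygen, to a carbon and to a nitrogen, and that nitrogen carrying carbon groups alone, an ethyl group among them. The surroundings differ. In compound P, C3 is bonded to C2, a ring carbon of a piperidine whose nitrogen bears a sulfonyl group, and N5 holds an ethyl group through C4 and a benzyl group through C6. In compound Q, C7 is bonded to C10, a second carbonyl carbon, which leads through an ester oxygen to a lactone ring bearing a mesityl group and a spiro cyclopentane, and N8 holds ethyl groups through both C9 and C11. Which of the axes demands the higher climb?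

Take compound P first. In the first minimum C4 of compound P stands on the side of O1, and in the second minimum C6 does. C3-N5 of compound P is 1.37 Å in the first minimum, 1.44 Å in the transition structure and 1.37 Å in the second minimum. A turn about C4-N5 of compound P comes with the motion, and C3-C2 of compound P turns as well on the way. The measure is gas-phase electronic energy, from the starting form. This step costs a barrier of 14.1 kcal/mol for compound P. Each barrier comes from one starting conformer only. The end of compound P lies 7.3 kcal/mol above the start.

Turn now to compound Q. In the first minimum C11 of compound Q stands on the side of O13, and in the second minimum C9 does. C11 and C9 of compound Q are alike in the drawing, so any gap between the ends comes from the shape of the rest. The saddle geometry can be followed through several readings. The dihedral angle O13-C7-N8-C9 of compound Q is about 175° in the first minimum, 66° at the saddle point and about 0° in the second minimum. At the transition state the torsion O13-C7-N8-C11 of compound Q comes to -66°; it is about 0° in the first minimum and about 180° in the second minimum. At the saddle point C11 and C9 of compound Q straddle the carbonyl plane and lean toward O13. C7-N8 of compound Q moves from 1.34 Å through 1.41 Å at the saddle to 1.34 Å. The sum of the three bond angles at N8 of compound Q is 360° in the first minimum, about 340° at the transition state and 360° in the second minimum. C7-O13 of compound Q reads 1.20 Å in the transition state, against 1.22 Å in the first minimum and 1.22 Å in the second minimum. The departure from flat about C7-C10 of compound Q goes from about 50° in the first minimum to about 10° at the transition state and to about 60° in the second minimum. C9-N8 of compound Q turns as well on the way, and a turn about C7-C10 of compound Q comes with the motion. The energy profile holds a climb of 20.4 kcal/mol to the saddle point for compound Q, set against 18.3 kcal/mol for the reverse step of compound Q. The step of compound Q ends 2.1 kcal/mol above its start.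

OrbMol v2 approximates ωB97M-V in def2-TZVPD. Set side by side, the numbers answer the question above. The barrier of compound Q is 6.3 kcal/mol higher than that of compound P. Now the comparison itself needs a frame. These are different molecules, so a gap in barrier need not come from the axis alone. The search behind the numbers had a fixed extent. A single saddle point was located for each molecule, and more may exist.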